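The acetyl member is `CC(=O)[N-:6]/[N+:3](C)=[N:2]/C.c1cncc([C:5]#[CH:1])c1>>CC(=O)[N:6]1[N:3](C)[N:2](C)[C:5](c2cccnc2)=[CH:1]1` and the trifluoroacetyl member is `C/[N:2]=[N+:3](\C)[N-:6]C(=O)C(F)(F)F.c1cncc([C:5]#[CH:1])c1>>C[N:2]1[N:3](C)[N:6](C(=O)C(F)(F)F)[CH:1]=[C:5]1c1cccnc1`. One class holds both reactions shown: taken from left to right as drawn, either one is a 1,3-dipolar cycloaddition of an azimine to an alkyne.

Common to the acetyl member and the trifluoroacetyl member are the alkyne, with hydrogen on C1 and a pyridine ring on C5, and the chain of three nitrogen atoms N2, N3 and N6, with one methyl group on N2 and another on N3. Each left-hand side holds two separate molecules: the azimine, with a formal positive charge on N3 and a formal negative charge on N6, and the alkyne. Each right-hand side holds one molecule, built on a ring of five atoms: N6, N3, N2, C5 and C1. That molecule has two bonds that the left-hand side lacks, N2-C5 and N6-C1. N2-N3, drawn double on the left-hand side, drops to a single bond. C5-C1, drawn triple on the left-hand side, is drawn double on the right-hand side. The formal charges on N3 and N6 are gone, and no pair of bonded atoms is parted.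

The one changed group stands on N6, on the left-hand side and on the right-hand side alike: an acetyl group in the acetyl member, a trifluoroacetyl group in the trifluoroacetyl member. N6 is an atom of the new bond N6-C1, and the carbonyl carbon of the group is bonded directly to it. The three hydrogen atoms of the acetyl member and the three fluorine atoms of the trifluoroacetyl member stand on the carbon next to that carbonyl carbon.

Neither the level nor the medium changes: each number is a reaction energy at B3LYP-D3(BJ)/def2-SVP in the gas phase; a reaction energy is, for both members, the difference between the separate, relaxed molecules of the two sides, left-hand side subtracted from right-hand side; the same structures, optimised at B3LYP-D3(BJ)/def2-SVP, are used for both kinds of energy, and the harmonic frequencies come from that level; lower means further towards the negative; at 1.0 kcal/mol or less apart, two reaction energies are too close to call; the conditions behind a free energy are an ideal gas at 1 atm for each molecule, and 298.15 K; a product that is one molecule has less free motion than the two reactants had, and only the free energy counts that loss of entropy. The acetyl member's reaction energy in electronic energy amounts to -68.9 kcal/mol, the trifluoroacetyl member's to -65.3 kcal/mol; the difference comes to 3.6 kcal/mol, and the lower value belongs to the acetyl member. The reaction energies in free energy are -50.4 kcal/mol (the acetyl member) and -46.7 kcal/mol (the trifluoroacetyl member); the two differ by 3.7 kcal/mol, with the acetyl member the lower. The trifluoroacetyl member's reaction energy less the acetyl member's equals the energy of an exchange on paper, in which the trifluoroacetyl member's reaction runs forwards and the acetyl member's backwards. On going from electronic energy to free energy the reaction energy of the acetyl member shifts by +18.5 kcal/mol, the one of the trifluoroacetyl member by +18.6 kcal/mol; with its sign, the difference is +3.6 kcal/mol before and +3.7 kcal/mol after the change, 0.1 kcal/mol apart. For 570 pairs from 377 reactions of the class, one reaction energy shifts by 17.1 kcal/mol and a pair's difference by 0.7 kcal/mol (median sizes); in eight pairs out of ten the difference changes by 1.3 kcal/mol at most; a lower member can be named in electronic energy in 447 pairs: in free energy the same member is lower in 418, the other in 1, and the call is too close in 28; that count includes this pair. Looking ahead to the next pair of this class, carry the difference in electronic energy over unchanged; eight times out of ten the difference in free energy lies within 1.3 kcal/mol of that; the lower member stays the lower in 418 of 447 pairs that can be ranked; for a single reaction energy the median shift is 17.1 kcal/mol, two times the difference's 0.7 kcal/mol or more; what is measured is the change of the kind of energy, not the error of the harmonic treatment. In this pair the difference changes by 0.1 kcal/mol, within the rule's 1.3 kcal/mol; the acetyl member stays the lower member, in electronic energy and in free energy.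

How often such an estimate holds was counted on some computed cases of the class; for further cases it may hold less often.

On the same geometries the more reliable ωB97M-V/def2-TZVP gives electronic reaction energies of -66.6 kcal/mol for the acetyl member and -62.1 kcal/mol for the trifluoroacetyl member.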